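Look at the reaction as drawn, and keep your eye on the atoms that carry labels: `CC[CH:2]=[N+:4]=[N-:9].O=S(=O)(c1ccc(Cl)cc1)[C:3]#[N:5]>>CC[C@H:2]1[N:4]=[N:9][N:5]=[C:3]1S(=O)(=O)c1ccc(Cl)cc1`. What sits where? C2 carries an ethyl group and one hydrogen, and it is bonded to N4, with N9 at the end of that chain of three atoms. C3 is the carbon of the cyano group, and it carries the sulfonyl group with its chlorophenyl ring. N5 is the nitrogen at the other end of that triple bond. Two bonds form, C2-C3 and N9-N5. In the drawn product C2-N4 drops to a single bond, the triple bond C3-N5 is drawn double, and a ring of five atoms has closed: C2, N4, N9, N5 and C3.

Now make the one change. Replace the ethyl group with a methoxycarbonyl group, and the diazo partner becomes `COC(=O)[CH:2]=[N+:4]=[N-:9]`. Where does the new group sit? Directly on C2, at one end of the new bond C2-C3. The sulfonyl cyanide partner stays as it was.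

That leaves you with some open questions. What does the swap do to the barrier? What happens at C2-C3, the bond on the changed atom? And what happens at N9-N5, the other new bond?

Take the energy to begin with. A word on the convention: here the level is ωB97M-V/def2-TZVP//B3LYP-D3(BJ)/def2-SVP in the gas phase, energies are told in electronic energy and a barrier is measured from the separated molecules, save where something else is named. In the calculation, from the ethyl member to the methoxycarbonyl member the barrier in electronic energy above the separated molecules at ωB97M-V/def2-TZVP//B3LYP-D3(BJ)/def2-SVP in the gas phase goes up by 10.1 kcal/mol, from 2.9 kcal/mol to 13.0 kcal/mol.

Now turn to the two transition states, and judge for yourself what you see in them. One more convention for you: the bond orders are of Wiberg's kind, in the IAO basis, at B3LYP-D3(BJ)/def2-SVP.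

Start on the changed atom. How long is C2-C3 at this point of the path? C2-C3 at the transition state of the methoxycarbonyl member, 1.94 Å, is shorter than that bond at the transition state of the ethyl member, 2.03 Å. And how far has that bond come? The share of its change in bond order that C2-C3 has made at the transition state of the methoxycarbonyl member, 46%, is larger than that at the transition state of the ethyl member, 38%.

Move across the ring to the other new bond. What is the distance there? N9-N5 at the transition state of the methoxycarbonyl member, 2.42 Å, is shorter than that bond at the transition state of the ethyl member, 2.57 Å. And its share of the change? The share of its change in bond order that N9-N5 has made at the transition state of the methoxycarbonyl member, 22%, is larger than that at the transition state of the ethyl member, 16%.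

Within each member, which of the two new bonds has come further? C2-C3 is further along than N9-N5 at the transition state of the ethyl member, and C2-C3 is further along than N9-N5 at the transition state of the methoxycarbonyl member. Where on the path do these structures stand? The transition state is early in both members.

Where does the step end, once the ring has closed? The reaction energy in electronic energy between the separate, relaxed molecules of the two sides at ωB97M-V/def2-TZVP//B3LYP-D3(BJ)/def2-SVP in the gas phase for the ethyl member, -28.8 kcal/mol, is lower than that for the methoxycarbonyl member, -13.5 kcal/mol.

Now look at the same pair again: the barrier in electronic energy above the separated molecules at B3LYP-D3(BJ)/def2-SVP in the gas phase for the methoxycarbonyl member, 5.0 kcal/mol, is higher than that for the ethyl member, -4.0 kcal/mol.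

And the N9-N5 distance at the transition state, does it go along with the barrier here?

In this pair the lower barrier in electronic energy above the separated molecules at ωB97M-V/def2-TZVP//B3LYP-D3(BJ)/def2-SVP in the gas phase goes with the longer N9-N5 distance at the transition state.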